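`COC(=O)[C:4]#[N+:3][N-:6]C.Fc1ccc([C:8]#[CH:1])cc1`

Notes to self on this one. Start with what sits on the reacting atoms. C4 carries the ester group and is triple-bonded to N3, which bears the formal plus charge. N6 bears the formal minus charge and a methyl group. On the alkyne, C8 carries the fluoroaryl ring and C1 is the terminal carbon with its hydrogen. The reaction as drawn: `COC(=O)[C:4]#[N+:3][N-:6]C.Fc1ccc([C:8]#[CH:1])cc1>>COC(=O)[c:4]1[n:3][n:6](C)[cH:1][c:8]1-c1ccc(F)cc1`.

The step drawn here, read from left to right, is a 1,3-dipolar cycloaddition of a nitrile imine to an alkyne.

Two bonds form, C4-C8 and N6-C1. The product holds a five-membered ring with two adjacent nitrogens.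

The forecaster reasoned that this dipole is high in energy and reactive. The ester group was thought to relieve its charge separation only in part. The aryl ring next to the ester-bearing carbon was expected to cost something against the other orientation, since the orbital match should be poorer there. The forecaster judged the reactivity of the dipole to count for more in the barrier than the orientation. For the overall energy the forecaster reasoned that two pi bonds would be traded for two new single bonds. It expected energy to be released by the loss of the charge-separated dipole and the gain of a conjugated pyrazole ring.

One convention before any energy: here the level is ωB97M-V/def2-TZVP//B3LYP-D3(BJ)/def2-SVP in the gas phase, energies are told in electronic energy and a barrier is measured from the separated molecules, save where something else is named.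

Bare electronic energy comes first, and the calculation gives a barrier of 8.4 kcal/mol in electronic energy above the separated molecules at ωB97M-V/def2-TZVP//B3LYP-D3(BJ)/def2-SVP in the gas phase. The blind forecast of 12.0 kcal/mol for the barrier in electronic energy above the separated molecules at ωB97M-V/def2-TZVP//B3LYP-D3(BJ)/def2-SVP in the gas phase came out 3.6 kcal/mol too high.

Now up the ladder of energy kinds. With zero-point energy included, the saddle point stands at a barrier of 8.8 kcal/mol in electronic energy with zero-point energy above the separated molecules at ωB97M-V/def2-TZVP//B3LYP-D3(BJ)/def2-SVP in the gas phase. Enthalpy brings a barrier of 8.7 kcal/mol in enthalpy above the separated molecules at ωB97M-V/def2-TZVP//B3LYP-D3(BJ)/def2-SVP in the gas phase. The harmonic free energy comes out as a barrier of 21.2 kcal/mol in free energy (harmonic, 1 atm) above the separated molecules at ωB97M-V/def2-TZVP//B3LYP-D3(BJ)/def2-SVP in the gas phase. Treating the low modes differently yields a barrier of 22.4 kcal/mol in free energy (low modes after Grimme, 1 atm) above the separated molecules at ωB97M-V/def2-TZVP//B3LYP-D3(BJ)/def2-SVP in the gas phase.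

Then the standard state. For dissolved species it is the reference concentration, a mole per litre, at which each molecule's free energy is quoted. On that footing the harmonic treatment has a barrier of 19.3 kcal/mol in free energy (harmonic, 1 M) above the separated molecules at ωB97M-V/def2-TZVP//B3LYP-D3(BJ)/def2-SVP in the gas phase. The Grimme treatment has a barrier of 20.5 kcal/mol in free energy (low modes after Grimme, 1 M) above the separated molecules at ωB97M-V/def2-TZVP//B3LYP-D3(BJ)/def2-SVP in the gas phase.

Next, the zero of the count. The two partners also form a complex, the minimum at the reactant end of the path. From that minimum the saddle point stands at a barrier of 13.0 kcal/mol in electronic energy above the complex of the two partners at ωB97M-V/def2-TZVP//B3LYP-D3(BJ)/def2-SVP in the gas phase. The matching free-energy count is a barrier of 15.5 kcal/mol in free energy (harmonic, 1 M) above the complex of the two partners at ωB97M-V/def2-TZVP//B3LYP-D3(BJ)/def2-SVP in the gas phase. Counted from the complex of the two partners the barrier in electronic energy at B3LYP-D3(BJ)/def2-SVP in the gas phase is 7.1 kcal/mol higher than counted from the separated molecules. One caution: in a basis of this size each partner borrows the other's basis functions once the two are close, which lowers the complex and the transition state by a few kcal/mol against the separated molecules (basis-set superposition).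

Now where the step leads, the pyrazole ring closed. The path has a reaction energy that comes to -107.8 kcal/mol in electronic energy between the minima at the two ends of the path at ωB97M-V/def2-TZVP//B3LYP-D3(BJ)/def2-SVP in the gas phase. The geometry method has a reaction energy that comes to -103.2 kcal/mol in electronic energy between the minima at the two ends of the path at B3LYP-D3(BJ)/def2-SVP in the gas phase. The two sides have a reaction energy that comes to -113.2 kcal/mol in electronic energy between the separate, relaxed molecules of the two sides at ωB97M-V/def2-TZVP//B3LYP-D3(BJ)/def2-SVP in the gas phase. The blind forecast of -75.0 kcal/mol for the reaction energy in electronic energy between the separate, relaxed molecules of the two sides at ωB97M-V/def2-TZVP//B3LYP-D3(BJ)/def2-SVP in the gas phase came out 38.2 kcal/mol too high.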